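We begin with what the forecaster could see: the drawings and the list of bonds that change. It could see no number of the calculation. Let us put the same drawing on the board: `CC(C)[N@@H+:3](C[C@@H]1C[C@@]1(C(=O)N(C)Cc1ccc(F)cc1)c1ccc(Cl)c(Cl)c1)[C@@:11](Oc1ccccc1)(OC(C)(C)C)[O-:5].[nH:1]1cccc[c:6]1=[O:8]>>c1(ccc(CN(C(=O)[C@@]2([C@@H](C2)C[N:3]([C@@:11](Oc2ccccc2)(OC(C)(C)C)[OH:5])C(C)C)c2ccc(Cl)c(Cl)c2)C)cc1)F.c1cc[n:1][c:6]([OH:8])c1`.

On the left, the substrate has N3 with a formal positive charge, carrying H3 and an isopropyl group. Its O5 carries a formal negative charge and sits on C11. That carbon also bears a phenoxy and a tert-butoxy group. The pyridone has H1 on its ring nitrogen N1 and O8 on C6. On the right, O5 carries the former H1, O8 carries the former H3, N3 is neutral and N1 bears no hydrogen. As drawn, O5-H1 and H3-O8 form, while N3-H3 and N1-H1 break.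

As drawn, the step is a proton relay via 2-pyridone which converts a zwitterionic tetrahedral adduct into the neutral one.

The forecaster reasoned that the separated charges would be poorly stabilised in the gas phase. It concluded that neutralising them should release a great deal of energy. It argued that O5 would be a far stronger base than the deprotonated ring nitrogen. In the forecaster's view the proton on N3 would be acidic and O8 would be a good acceptor. Both transfers should then run downhill. The reactant should lie in a shallow well. The saddle point should need little heavy-atom reorganisation. From that shallow well the forecaster guessed a figure for the barrier.

For the saddle point the forecaster pictured O5 as having drawn H1 away from N1. It expected N1-H1 to be stretched well beyond its normal length. It reasoned that the downhill energy would keep H1 somewhat closer to N1 than to O5. The forecaster pictured a shared proton leaning towards the nitrogen.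

Now we turn to the calculation. OrbMol v2 (a neural network potential) supplied both energies and geometries. The scale is gas-phase electronic energy, from the starting minimum; at the start of the path the molecules form a single complex.

How high is the climb? The computation finds a barrier of 6.5 kcal/mol. The blind guess of 2.0 kcal/mol for the barrier turned out 4.5 kcal/mol too low. The step also comes with a 2.0 kcal/mol reaction energy, from the first minimum to the last, with the products still together as one complex. At this level and between these minima the step is slightly uphill, so the guess that it would release a great deal of energy did not hold. The start is one located arrangement of the partners, in one conformer, which need not be the lowest.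

Next we go to the bonds, and we take the proton H3 on the board. We write down N3-H3 measuring 1.04 Å at the path's start and N3-H3 measuring 1.18 Å in the transition state. On the receiving oxygen we write H3-O8 measuring 1.33 Å at the transition state and H3-O8 measuring 1.00 Å at the product end.

The bond orders are Wiberg values, taken from GFN2-xTB. For H3 the saddle point has an N3-H3 bond order of 0.56 at the saddle and an H3-O8 bond order of 0.32. Around C11 we find an N3-C11 bond order of 0.85 and a C11-O5 bond order of 1.08. In the pyridone ring the computed structure shows an O8-C6 bond order of 1.31.

Then comes H1, the proton on the other side of the drawing. Its two bonds have an O5-H1 bond order of 0.67 and an N1-H1 bond order of 0.18. Let us put up the lengths on the oxygen side, where the board gets O5-H1 measuring 0.99 Å at the end of the path and O5-H1 measuring 1.04 Å at the saddle point. The guess of 1.36 Å for O5-H1 turned out 0.32 Å too long. On the nitrogen side of the pyridone we have N1-H1 at 1.05 Å at the start of the path and N1-H1 measuring 1.55 Å at the saddle point. The forecast of 1.18 Å for N1-H1 lay 0.37 Å too short. The potential stands in for ωB97M-V in def2-TZVPD. The energy of the saddle point was lowered by three tenths of a kcal/mol, to agree with DFT on similar steps. Zero-point energy is left out of the electronic energies, while a hydrogen moves in this step.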